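Step as drawn: `c1coc([C:3](/[CH:2]=[CH:7]\[CH:10]=[CH2:4])=[C:5]=[O:8])n1>>c1coc([C:3]2=[CH:2][CH:7]=[CH:10][CH2:4][C:5]2=[O:8])n1`. C5-C4 forms, and it is the one new bond; nothing breaks. C3-C2 and C7-C10 rise to double bonds, while C5-C3, C2-C7 and C10-C4 drop to single bonds. The step drawn here, read from left to right, is a six-electron ring closure of a dienylketene to a cyclohexa-2,4-dienone.

Now the neighbours of the new bond. C5 carries O8 and is joined to C3, which bears the oxazole ring. C4 is the methylene end of the chain. C2, C7 and C10 link C3 to C4, so C5-C4 closes a ring.

Open questions for the saddle point: how long is C5-C4 there, how far has it come, and where do the other bonds stand? Which point between reactant and product does it sit closest to? How do the charges on C5 and C4 move on the way there? And how high is the climb, and where does the step end?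

Note to self: by bond order is meant the Wiberg bond order in the IAO basis, by charge the IAO charge, at B3LYP-D3(BJ)/def2-SVP. The optimised transition state has C5-C4 at 2.25 Å at the transition state, against C5-C4 at 1.53 Å at the product end of the path. The new bond stands at a C5-C4 bond order of 0.26 at the transition state, and C5-C4 has made 26% of its change in bond order. The pair bound for double bonds shows a C3-C2 bond order of 1.20 and a C7-C10 bond order of 1.23. The three bound for single bonds show a C5-C3 bond order of 1.39, a C2-C7 bond order of 1.62 and a C10-C4 bond order of 1.63. The transition state is early, and the path runs in one stage.

On the charges, C5 carries a charge of 0.47 e on C5 at the reactant end of the path and a charge of 0.41 e on C5 at the transition state. C4 carries a charge of -0.29 e on C4 at the reactant end of the path and a charge of -0.32 e on C4 at the transition state.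

Now the energy. The level is ωB97M-V/def2-TZVP//B3LYP-D3(BJ)/def2-SVP in the gas phase and the energies are given in electronic energy, unless something else is named; a barrier is counted from the minimum at the reactant end of the path. The calculation puts the step at a barrier in electronic energy above the minimum at the reactant end of the path at ωB97M-V/def2-TZVP//B3LYP-D3(BJ)/def2-SVP in the gas phase that comes to 9.4 kcal/mol. The step ends with a -29.0 kcal/mol reaction energy in electronic energy between the minima at the two ends of the path at ωB97M-V/def2-TZVP//B3LYP-D3(BJ)/def2-SVP in the gas phase.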